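`CO[C:8]1=[C:7](O[Si](C)(C)C)[CH2:4][C:5](=O)[O:1][CH2:2]1`

The bonds to be broken are C4-C5 and C2-O1, in this reaction: `CO[C:8]1=[C:7](O[Si](C)(C)C)[CH2:4][C:5](=O)[O:1][CH2:2]1>>CO[C:8]([C:7](O[Si](C)(C)C)=[CH2:4])=[CH2:2].O=[C:5]=[O:1]`.

As drawn, from left to right, this step is a retro-hetero-Diels-Alder loss of carbon dioxide from a 3,6-dihydro-2-pyranone to a diene.

What is the starting molecule? It is `CO[C:8]1=[C:7](O[Si](C)(C)C)[CH2:4][C:5](=O)[O:1][CH2:2]1`, built on a six-membered ring of five carbons and one oxygen. Going round the ring, the atoms run C8, C7, C4, C5, O1, C2 and back to C8. C8 and C7 are joined by the ring's double bond. C5 is a carbonyl carbon: it carries an oxygen outside the ring and is bonded to O1 inside it, so the ring contains an ester group.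

What comes out at the other end? Two molecules: the diene `[CH2:2]=[C:8](OC)[C:7](=[CH2:4])O[Si](C)(C)C` and carbon dioxide, `O=[C:5]=[O:1]`. The diene is an open chain of four carbons, C2, C8, C7 and C4, and carbon dioxide holds C5 and O1.

Which bonds are lost? C4-C5 breaks, and C2-O1 breaks. Both are ring bonds, and O1-C5 lies between them on one side of the ring, so the ring falls into two pieces. No pair of atoms that stands apart in the reactant is joined in the products.

What becomes of the bonds that remain? C4-C7 rises to a double bond, and C8-C2 rises to a double bond. C7-C8 drops to a single bond. O1-C5 rises to a double bond, which gives carbon dioxide its second carbon-oxygen double bond beside the one that C5 already has.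

What do the reacting atoms carry? C8 bears a methoxy group and C7 a trimethylsilyloxy group, and both groups stay in place in the diene. The methoxy group therefore stands next to C2, and the trimethylsilyloxy group next to C4. C2 and C4 each carry two hydrogens and no other group, and they end up as the two methylene ends of the diene. In the reactant, C4 stands between C7 and the carbonyl carbon C5, and C2 stands between C8 and the ring oxygen O1.

Counted from the minimum at the reactant end of the path, the energies are electronic, at B3LYP-D3(BJ)/def2-SVP in the gas phase; how far a bond has come is measured by the share made of its change in Wiberg bond order from end to end of the path. This step's barrier is 30.7 kcal/mol and its reaction energy -6.9 kcal/mol. The saddle point has C4-C5 at 1.66 Å (bond order 0.76) and C2-O1 at 2.15 Å (bond order 0.30).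

45%: so far, on the mean, the two breaking bonds have come at the saddle point; over 409 steps of the class, computed alike, the median is 53%, and the middle eight tenths run from 50% to 56%: this step lies under the lower end of that span. Cut in two at their median reaction energy, -0.4 kcal/mol, these steps part so: the half with the lower reaction energies has its saddle points at a median of 53%, the other half at 54%: in this class the two halves do not part clearly; this step is of the half with the lower reaction energies. Its class beside two others computed alike, in the order of their median reaction energies; each gives that median and the median of how far the bonds have come at the saddle points: a 1,3-dipolar cycloaddition of an azomethine ylide to an alkyne, 123 steps: -67.2 kcal/mol, 21%; a ring closure of an alpha-diazoimine to a 1,2,3-triazole, 54 steps: -22.4 kcal/mol, 20%; this step's class, 409 steps: -0.4 kcal/mol, 53%. In 0 of every 100 steps of this step's class the bond that stands in C4-C5's place is further along at the saddle point than the one in C2-O1's, in 100 the other way round; in 0 the two are level or no call can be made; in this step C2-O1 is the further along.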